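Which groups sit on or next to the reacting atoms? You can read that straight off the drawing: `O=C(c1ccc([C:7]#[N+:3][S-:5])cc1)C(F)(F)F.C[CH:9]=[CH2:6]>>C[C@H:9]1[C:7](c2ccc(C(=O)C(F)(F)F)cc2)=[N:3][S:5][CH2:6]1`. The step drawn here, read from left to right, is a 1,3-dipolar cycloaddition of a nitrile sulfide to an alkene. Take the left-hand molecule. Its reacting chain has three atoms, C7, N3 and S5, bonded in that order. C7 is the nitrile carbon, with a triple bond to N3. N3 carries the positive formal charge, and the terminal sulfur S5 carries the negative one. What is attached to C7? A benzene ring, and at the position opposite C7 on that ring stands a ketone whose carbonyl carbon bears a trifluoromethyl group. N3 and S5 have no substituent at all. Now the partner, propene. Its two reacting atoms are the ends of the double bond: C9 bears a methyl group and one hydrogen, and C6 is a methylene end with two hydrogens. Which atom meets which? Read the labels: C7 bonds to C9, the carbon with the methyl group, and S5 bonds to C6, the methylene end. Two bonds form, C7-C9 and S5-C6. C7-N3, triple as drawn, becomes a double bond, and C9-C6 drops to a single bond. What is new in the product? A five-membered ring of C7, N3, S5, C6 and C9, with nitrogen and sulfur side by side. C7 now bears the aryl group and a double bond to N3. C9 is a stereocentre, drawn as one configuration, and holds the methyl group and one hydrogen. The formal charges on N3 and S5 are gone. Both barriers are electronic energies in the gas phase, counted from the separated molecules, on geometries from B3LYP-D3(BJ)/def2-SVP. +2.1 kcal/mol: by so much this step's barrier moves from B3LYP-D3(BJ)/def2-SVP, 5.7 kcal/mol, to B3LYP-D3(BJ)/def2-TZVP, 7.8 kcal/mol. In its class, 453 steps computed alike, the same change comes to +3.0 kcal/mol in the median and to between +2.2 kcal/mol and +4.1 kcal/mol in eight of ten: this step lies under the lower end of that span. What to allow for on a next step of this class computed alike: 1.1 kcal/mol around the barrier at B3LYP-D3(BJ)/def2-SVP with the class's median added, as in eight of ten or more of these steps. For this step the sum is 8.7 kcal/mol and the barrier at B3LYP-D3(BJ)/def2-TZVP 7.8 kcal/mol: 0.9 kcal/mol apart, within the allowance.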